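`c1cc([C@H:10]2[CH:11]=[CH:8][CH2:7][CH:2]=[CH:9]2)co1>>c1cc(-[c:10]2[cH:11][cH:8][cH:7][cH:2][cH:9]2)co1.[H][H]`

`COC(=O)c1ccc([C@@H:10]2[CH:11]=[CH:8][CH2:7][CH:2]=[CH:9]2)cc1>>COC(=O)c1ccc(-[c:10]2[cH:11][cH:8][cH:7][cH:2][cH:9]2)cc1.[H][H]`

The two reactions drawn here belong to one class: read from left to right, each is a loss of dihydrogen from a cyclohexa-1,4-diene to an arene.

Stays the same in the 3-furyl member and the 4-(methoxycarbonyl)phenyl member: the six-membered diene ring, with two carbon-carbon double bonds and two saturated ring carbons across from each other. Reading round the ring: C10, C11, C8, C7, C2, C9, and back to C10, with C11-C8 and C2-C9 drawn double. C10 holds H10 and the substituent. C7 is the methylene carbon, holding H7 and a second hydrogen that stays on it. Bond changes, identical for both members: H10-H7 forms, H10-C10 breaks and C7-H7 breaks. C10-C11, C10-C9, C8-C7 and C7-C2 are drawn single in the diene and gain double-bond character in the product ring, where C11-C8 and C2-C9 are bonds of the arene as well.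

The one group that differs sits directly on C10, an atom that loses a bond. In the 3-furyl member it is a furan ring, five-membered with one oxygen, attached through a ring carbon that is not bonded to the oxygen. In the 4-(methoxycarbonyl)phenyl member it is a benzene ring attached to C10, with a methyl ester para to that link. The group's link to C10 stays intact in both. Products: dihydrogen, plus a new benzene ring still carrying the group, so a furan on a phenyl ring in the 3-furyl member, and two linked benzene rings, one with the ester, in the 4-(methoxycarbonyl)phenyl member.

Every barrier below is computed at B3LYP-D3(BJ)/def2-SVP in the gas phase; two barriers that lie 1.0 kcal/mol or less apart count as too close to call; either member's barrier starts from the reactant at its lowest located minimum; no structure is optimised anew for the other kind of energy: geometries and harmonic frequencies are those of B3LYP-D3(BJ)/def2-SVP; the free energies are for 298.15 K, each molecule taken as an ideal gas at 1 atm.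

The 3-furyl member comes to a barrier of 44.2 kcal/mol in electronic energy, the 4-(methoxycarbonyl)phenyl member to one of 45.2 kcal/mol: 1.0 kcal/mol apart, and so too close to call.

In free energy the calculation gives 39.7 kcal/mol for the 3-furyl member and 41.2 kcal/mol for the 4-(methoxycarbonyl)phenyl member; the gap is 1.5 kcal/mol, and the lower barrier is the 3-furyl member's.

The barriers move by -4.5 kcal/mol for the 3-furyl member and by -4.0 kcal/mol for the 4-(methoxycarbonyl)phenyl member between electronic energy and free energy; the gap between the two, counted as the 4-(methoxycarbonyl)phenyl member's barrier less the 3-furyl member's, changes from +1.0 kcal/mol to +1.5 kcal/mol, by 0.5 kcal/mol.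

Taking the counted pairs of the class together, 107 pairs of 71 reactions, the sizes of the moves have these medians: 4.0 kcal/mol for a barrier, 0.2 kcal/mol for a gap; for eight of ten gaps the move is 0.7 kcal/mol or less; the order that is called in electronic energy, in 45 pairs, stands in free energy in 43, is turned round in none and is too close to call in 2; this pair is one of those counted.

When a further pair of the class is taken up, carry the gap over from electronic energy to free energy unchanged and allow 0.7 kcal/mol, which covers eight cases of ten; against a gap's 0.2 kcal/mol, a barrier's own median move is 4.0 kcal/mol: twice as much or more; how true the harmonic treatment is lies outside these numbers.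

This pair's gap moves by 0.5 kcal/mol, within the 0.7 kcal/mol that eight of ten keep; in electronic energy the two are too close to call; in free energy the 3-furyl member has the lower barrier.

How often such an estimate holds was counted on some computed cases of the class; for further cases it may hold less often.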